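`C[C:7]#[N+:6][S-:5].CC(C)(C)[C:1]#[CH:8]>>CC(C)(C)[c:1]1[c:7](C)[n:6][s:5][cH:8]1`

`COC[C:7]#[N+:6][S-:5].CC(C)(C)[C:1]#[CH:8]>>COC[c:7]1[n:6][s:5][cH:8][c:1]1C(C)(C)C`

Read from left to right, both reactions drawn here are of one class: each is a 1,3-dipolar cycloaddition of a nitrile sulfide to an alkyne.

The single change between the two structures is the group on C7: a methyl group in the methyl member and a methoxymethyl group in the methoxymethyl member. In the latter, a methylene carbon is attached to C7, and an oxygen links that carbon to a terminal methyl. The varied group thus stands directly on a reacting atom. In each member the nitrile sulfide is a chain of the three atoms C7, N6 and S5, drawn with a triple bond between C7 and N6, a formal positive charge on N6 and a formal negative charge on S5. The partner is the same in both reactions: tert-butylacetylene, a terminal alkyne whose triple bond C1-C8 carries the tert-butyl group on C1 and a hydrogen on C8. Two bonds form in each reaction, C7-C1 and S5-C8, and no bond breaks as drawn. C7-N6 and C1-C8, both triple in the reactants, end as bonds of the new ring. Each product is an isothiazole, a five-membered ring of S5, N6, C7, C1 and C8, with the tert-butyl group on C1 next to the varied group on C7.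

One set of geometries, from B3LYP-D3(BJ)/def2-SVP, serves both levels; no lower barrier is named where the two lie within 1.0 kcal/mol; the zero of both barriers is the separated molecules; electronic energy and the gas phase apply to every barrier here.

The methyl member's barrier stands at 20.1 kcal/mol and the methoxymethyl member's at 17.8 kcal/mol at B3LYP/def2-SVP; between the two lies a gap of 2.3 kcal/mol, the methoxymethyl member being the lower.

The methyl member comes to a barrier of 12.2 kcal/mol at B3LYP-D3(BJ)/def2-SVP, the methoxymethyl member to one of 8.9 kcal/mol, a gap of 3.3 kcal/mol with the methoxymethyl member as the lower.

The change from B3LYP/def2-SVP to B3LYP-D3(BJ)/def2-SVP moves the methyl member's barrier by -7.9 kcal/mol and the methoxymethyl member's by -8.9 kcal/mol; the methoxymethyl member's barrier less the methyl member's makes a gap of -2.3 kcal/mol before the change and of -3.3 kcal/mol after, a move of 1.0 kcal/mol.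

Among 312 counted pairs that 247 reactions of the class form, by size, the median move is 7.7 kcal/mol for a barrier and 0.3 kcal/mol for a gap, and eight gaps of ten move by 0.8 kcal/mol or less; of the 111 pairs whose gap is called at B3LYP/def2-SVP, the order at B3LYP-D3(BJ)/def2-SVP is the same in 79, the reverse in 5 and too close to call in 27; this pair is one of those counted.

With a further pair of the class in view, the gap at B3LYP/def2-SVP carries over to B3LYP-D3(BJ)/def2-SVP as it is, within 0.8 kcal/mol in eight cases of ten; a barrier by itself moves by 7.7 kcal/mol in the median, at least twice as far as a gap (0.3 kcal/mol); how true either level is lies outside these numbers.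

With 1.0 kcal/mol, the move of this pair's gap lies beyond the allowance of 0.8 kcal/mol; the methoxymethyl member has the lower barrier at B3LYP/def2-SVP and at B3LYP-D3(BJ)/def2-SVP alike: the order holds.

How often such an estimate holds was counted on some computed cases of the class; for further cases it may hold less often.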